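`Clc1cccc([C:9]2=[CH:6][C@@H:7]([SiH3:3])[CH:8]=[CH:5]2)c1`

Apart from the silicon, the reacting atoms all belong to one five-membered carbon ring. C7 carries the silyl group and one hydrogen, and C9 carries the chlorophenyl group. C6 stands between those two ring carbons, while C5 and C8 complete the ring, with C8 bonded to C7 and C5 bonded to C9. The ring as drawn holds two double bonds, C9-C6 and C8-C5. The step reads `Clc1cccc([C:9]2=[CH:6][C@@H:7]([SiH3:3])[CH:8]=[CH:5]2)c1>>Clc1cccc([C:9]2=[CH:5][C@H:8]([SiH3:3])[CH:7]=[CH:6]2)c1`. The step drawn here, read from left to right, is a [1,5]-sigmatropic shift of a silyl group around a cyclopentadiene ring.

On the right, the silyl group stands on C8, the ring neighbour of C7. Si3-C8 forms and Si3-C7 breaks. C7-C6 rises to a double bond, and C5-C9 rises to a double bond. C8-C5 drops to a single bond, and C9-C6 drops to a single bond. As drawn, the two sides share one constitution: in each, a single ring carbon separates the silyl-bearing carbon from C9.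

How high is the barrier between these two minima? The word needs conventions attached to it before a number can answer. Which kind of energy, counted from which zero, at which level and in which medium? How far does the number move when the method changes on the same structures? And how far does it move when a continuum medium is added?

What follows is electronic energy at ωB97M-V/def2-TZVP on geometries from B3LYP-D3(BJ)/def2-SVP in the gas phase wherever nothing else is named, with each barrier counted from the reactant at its lowest located minimum. On that footing, the calculation finds a barrier of 12.7 kcal/mol in electronic energy above the reactant at its lowest located minimum at ωB97M-V/def2-TZVP//B3LYP-D3(BJ)/def2-SVP in the gas phase.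

Other methods can now be laid beside that value. The barrier in electronic energy above the reactant at its lowest located minimum in the gas phase, always with the saddle point and the minima on both sides as optimised at B3LYP-D3(BJ)/def2-SVP, comes to 14.3 kcal/mol at B3LYP-D3(BJ)/def2-SVP, 11.6 kcal/mol at M06-2X/def2-TZVP, 14.5 kcal/mol at ωB97X-D/6-311+G(d,p), 14.2 kcal/mol at ωB97X-D/def2-SVP and 12.7 kcal/mol at ωB97M-V/def2-TZVP. Each of these can also be read as a shift against the method that supplied the geometries. Taking one method at a time, in electronic energy in the gas phase, the change from B3LYP-D3(BJ)/def2-SVP to M06-2X/def2-TZVP//B3LYP-D3(BJ)/def2-SVP lowers the barrier, counted from the reactant at its lowest located minimum, by 2.7 kcal/mol. For a second method, in electronic energy in the gas phase, the change from B3LYP-D3(BJ)/def2-SVP to ωB97X-D/6-311+G(d,p)//B3LYP-D3(BJ)/def2-SVP moves the barrier, counted from the reactant at its lowest located minimum, by 0.2 kcal/mol, which counts as about the same. For a third, in electronic energy in the gas phase, the change from B3LYP-D3(BJ)/def2-SVP to ωB97X-D/def2-SVP//B3LYP-D3(BJ)/def2-SVP moves the barrier, counted from the reactant at its lowest located minimum, by 0.1 kcal/mol, which counts as about the same.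

Last comes the medium, with two continuum models for each of two solvents. Starting with the first solvent, going from the gas phase to a conductor-like polarizable continuum model of acetonitrile at B3LYP-D3(BJ)/def2-SVP, in electronic energy, moves the barrier, counted from the reactant at its lowest located minimum, by 0.3 kcal/mol, which counts as about the same. With its second model, going from the gas phase to the SMD (solvation model based on density) continuum model of acetonitrile at B3LYP-D3(BJ)/def2-SVP, in electronic energy, moves the barrier, counted from the reactant at its lowest located minimum, by 0.3 kcal/mol, which counts as about the same. The other solvent receives the same treatment, and going from the gas phase to a conductor-like polarizable continuum model of toluene at B3LYP-D3(BJ)/def2-SVP, in electronic energy, moves the barrier, counted from the reactant at its lowest located minimum, by 0.2 kcal/mol, which counts as about the same. For its second model, going from the gas phase to the SMD (solvation model based on density) continuum model of toluene at B3LYP-D3(BJ)/def2-SVP, in electronic energy, moves the barrier, counted from the reactant at its lowest located minimum, by 0.0 kcal/mol, which counts as about the same.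

The step closes with a 0.1 kcal/mol reaction energy in electronic energy between the minima at the two ends of the path at ωB97M-V/def2-TZVP//B3LYP-D3(BJ)/def2-SVP in the gas phase. The path also carries a 0.1 kcal/mol reaction energy in electronic energy between the minima at the two ends of the path at B3LYP-D3(BJ)/def2-SVP in the gas phase.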